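Which bonds have to be made and broken in `C[C:6]#[CH:8].Cl[B:2](c1ccccc1)[Cl:7]>>C/[C:6](=[CH:8]/[Cl:7])[B:2](Cl)c1ccccc1`? C6-B2 forms, C8-Cl7 forms and B2-Cl7 breaks. C6-C8 is drawn triple on the left and double on the right. Now read the atoms across the arrow. Cl7 starts on boron, beside a phenyl group and a second chlorine, and it ends on C8, the terminal carbon that keeps its hydrogen. B2 keeps the phenyl group and that second chlorine and takes up C6, the carbon that carries the methyl group. The step drawn here, read from left to right, is a haloboration of an alkyne, boron and the halogen adding to one side over four centres.

The drawing tells which atoms move, and nothing about energy. How high is the saddle point between the two ends? Counted from what? Does the value stay put when the method or the surroundings change? The barrier of one saddle point can be quoted as several numbers, all correct, and each of these questions needs asking separately.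

A height needs its terms fixed. Here the level is ωB97M-V/def2-TZVP//B3LYP-D3(BJ)/def2-SVP in the gas phase, energies are told in electronic energy and a barrier is measured from the separated molecules, save where something else is named. The saddle point of this step carries a 21.1 kcal/mol barrier in electronic energy above the separated molecules at ωB97M-V/def2-TZVP//B3LYP-D3(BJ)/def2-SVP in the gas phase.

Is the separated pair the right zero? The reactant end of the path is a minimum, a starting point of its own. Taken from there, the same saddle point has a 25.7 kcal/mol barrier in electronic energy above the complex of the two partners at ωB97M-V/def2-TZVP//B3LYP-D3(BJ)/def2-SVP in the gas phase. How far apart do the two zeros lie with the method that produced the geometries? Counted from the complex of the two partners the barrier in electronic energy at B3LYP-D3(BJ)/def2-SVP in the gas phase is 6.1 kcal/mol higher than counted from the separated molecules. The depth of the complex is no sharp number here: in a double-zeta basis close partners borrow each other's basis functions, and that lowers both the complex and the transition state by a few kcal/mol against the separated molecules.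

Now hold the structures fixed and change only the method: what happens to the height? One set of structures, the saddle point and the minima on both sides as optimised at B3LYP-D3(BJ)/def2-SVP, gives a barrier in electronic energy above the separated molecules in the gas phase of 18.2 kcal/mol at B3LYP-D3(BJ)/def2-SVP, 25.7 kcal/mol at B3LYP/6-31G(d), 17.4 kcal/mol at B3LYP-D3(BJ)/6-31G(d), 17.6 kcal/mol at PBE0-D3(BJ)/def2-TZVP and 21.1 kcal/mol at ωB97M-V/def2-TZVP. A list of values needs a reference, and the reference here is the method that produced the geometries. What does each change amount to against it? In electronic energy in the gas phase, the change from B3LYP-D3(BJ)/def2-SVP to B3LYP/6-31G(d)//B3LYP-D3(BJ)/def2-SVP raises the barrier, counted from the separated molecules, by 7.5 kcal/mol. A second comparison remains: in electronic energy in the gas phase, the change from B3LYP-D3(BJ)/def2-SVP to B3LYP-D3(BJ)/6-31G(d)//B3LYP-D3(BJ)/def2-SVP moves the barrier, counted from the separated molecules, by 0.8 kcal/mol: the two values count as about the same. The third one runs alike: in electronic energy in the gas phase, the change from B3LYP-D3(BJ)/def2-SVP to PBE0-D3(BJ)/def2-TZVP//B3LYP-D3(BJ)/def2-SVP moves the barrier, counted from the separated molecules, by 0.6 kcal/mol: the two values count as about the same.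

What happens once a continuum surrounds the structures? Two solvents enter, each through two models. Take the first solvent: going from the gas phase to a conductor-like polarizable continuum model of acetonitrile at B3LYP-D3(BJ)/def2-SVP, in electronic energy, lowers the barrier, counted from the separated molecules, by 1.8 kcal/mol. Its second model comes next: going from the gas phase to the SMD (solvation model based on density) continuum model of acetonitrile at B3LYP-D3(BJ)/def2-SVP, in electronic energy, lowers the barrier, counted from the separated molecules, by 1.6 kcal/mol. The other solvent goes through both models too. Here, going from the gas phase to a conductor-like polarizable continuum model of toluene at B3LYP-D3(BJ)/def2-SVP, in electronic energy, moves the barrier, counted from the separated molecules, by 0.9 kcal/mol: the two values count as about the same. And the remaining model: going from the gas phase to the SMD (solvation model based on density) continuum model of toluene at B3LYP-D3(BJ)/def2-SVP, in electronic energy, moves the barrier, counted from the separated molecules, by 0.3 kcal/mol: the two values count as about the same.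

Where does the step lead, once past the saddle point? The step has a -7.9 kcal/mol reaction energy in electronic energy between the minima at the two ends of the path at ωB97M-V/def2-TZVP//B3LYP-D3(BJ)/def2-SVP in the gas phase. The path has a -9.1 kcal/mol reaction energy in electronic energy between the minima at the two ends of the path at B3LYP-D3(BJ)/def2-SVP in the gas phase.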